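`C[Si](C)(C)[N:8]=[N+:3]=[N-:5].C/[CH:2]=[CH:4]/C=O>>C[Si](C)(C)[N:8]1[N:3]=[N:5][C@@H:2](C)[C@@H:4]1C=O`

`Fc1ccc([N:8]=[N+:3]=[N-:5])cc1.C/[CH:2]=[CH:4]/C=O>>C[C@@H:2]1[N:5]=[N:3][N:8](c2ccc(F)cc2)[C@H:4]1C=O`

Read from left to right, both reactions drawn here are of one class: each is a 1,3-dipolar cycloaddition of an azide to an alkene.

The trimethylsilyl member and the 4-fluorophenyl member share one alkene and one way of joining up. That alkene is a four-carbon aldehyde with a trans double bond between C2 and C4: C2 carries a methyl group, and C4 carries the aldehyde group. The azide in each member is a chain of three nitrogens. N8 holds the substituent, N3 in the middle carries the formal plus charge, and N5 at the free end carries the formal minus charge.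

In both members two bonds form: N8-C4 and N5-C2. The nitrogen bearing the substituent joins the carbon bearing the aldehyde group, and the free end of the azide joins the carbon bearing the methyl group. C4-C2 drops to a single bond, and N8-N3 drops to a single bond too. No atom leaves either molecule.

The one change is the group on N8. In the trimethylsilyl member, N8 is bonded to a silicon atom with three methyl groups on it. In the 4-fluorophenyl member, N8 is bonded to a carbon of a benzene ring, with the fluorine on the ring carbon opposite. The group stands directly on a reacting atom: N8 is one of the atoms that gains a new bond.

Each product is a ring of five atoms, N8, N3, N5, C2 and C4, drawn with a double bond between N3 and N5. N8 keeps its group, C2 its methyl group and C4 its aldehyde group.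

No lower barrier is named where the two lie within 1.0 kcal/mol; the geometries come from the gas phase for both media; both members' barriers are counted from the separated molecules; the barriers are given in electronic energy, all of them at B3LYP-D3(BJ)/def2-SVP.

In the gas phase one finds a barrier of 14.1 kcal/mol for the trimethylsilyl member and of 13.6 kcal/mol for the 4-fluorophenyl member; at 0.5 kcal/mol apart the two are too close to call.

The barriers in a conductor-like polarizable continuum model of toluene are 15.7 kcal/mol for the trimethylsilyl member and 14.6 kcal/mol for the 4-fluorophenyl member; between the two lies a gap of 1.1 kcal/mol, the 4-fluorophenyl member being the lower.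

Between the gas phase and the conductor-like model of toluene the two barriers move by +1.6 kcal/mol (the trimethylsilyl member) and +1.0 kcal/mol (the 4-fluorophenyl member); the gap, the 4-fluorophenyl member's barrier less the trimethylsilyl member's, goes from -0.5 kcal/mol to -1.1 kcal/mol: a move of 0.6 kcal/mol.

Over 490 counted pairs, made of 505 reactions of this class, a gap moves by 0.3 kcal/mol in the median where a barrier moves by 0.8 kcal/mol (sizes alone), and by 0.6 kcal/mol or less in eight pairs of ten; 278 of the pairs have a gap that is called in the gas phase: in the conductor-like model of toluene the order is kept in 253 of these, turned round in none and too close to call in 25; the count takes in this pair too.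

For a further pair of this class, the gap in the gas phase carries over to the conductor-like model of toluene as it is, within 0.6 kcal/mol in eight cases of ten; a barrier by itself moves by 0.8 kcal/mol in the median, at least twice as far as a gap (0.3 kcal/mol); the 0.6 kcal/mol comes from the spread of the gaps' moves and says nothing of the error of the continuum model.

This pair's gap moves by 0.6 kcal/mol, within the allowance of 0.6 kcal/mol; in the gas phase the two are too close to call; in the conductor-like model of toluene the 4-fluorophenyl member has the lower barrier.

How often such an estimate holds was counted on some computed cases of the class; for further cases it may hold less often.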